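Class, the forecaster's first thought went straight to this drawing: `COC(=O)[N-:2][N+:9](C)=[CH2:4].COC(=O)C[C:7]#[CH:1]>>COC(=O)C[C:7]1=[CH:1][N:2](C(=O)OC)[N:9](C)[CH2:4]1`. As drawn, from left to right, this step is a 1,3-dipolar cycloaddition of an azomethine imine to an alkyne. Partner A is `[CH2:4]=[N+:9](C)[N-:2]C(=O)OC`, which bears N2, C4 and N9, and partner B is `[CH:1]#[C:7]CC(=O)OC`, which bears C1 and C7.

Read the drawing the way the forecaster did. N2 carries the formal negative charge and the carbamate group. N9 carries the formal positive charge and a methyl group, and C4 is a methylene end. In partner B, C1 is the terminal alkyne carbon, and C7 carries a methylene that links it to the ester group. C4-C7 forms and N2-C1 forms. The product holds a five-membered ring.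

What would you make of those two ends? The forecaster reasoned that the negative charge on N2 would spread into the carbonyl of the carbamate group, and it thought that this would blunt N2 as a nucleophile. The forecaster judged C4 to be the more electrophilic end of the dipole. The forecaster thought the alkyne essentially unactivated, and it reasoned that the distant ester would act only as a mild inductive acceptor. Which contact should be the more advanced? C4-C7 should run ahead, and N2-C1 should lag behind. The forecaster expected a shorter distance for C4-C7 and a longer one for N2-C1 at the transition state.

How high should the barrier be? The forecaster reasoned that the alkyne would offer a moderate electronic barrier, and it argued that combining two molecules into one would add a free-energy cost on top. What should the transition state look like? The forecaster reasoned that a strongly exergonic step should keep the transition state from being late. The forecaster concluded that the transition state should be central.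

Now turn to the calculation. What follows is free energy (harmonic, 1 atm) at ωB97M-V/def2-TZVP on geometries from B3LYP-D3(BJ)/def2-SVP in the gas phase, with each barrier counted from the separated molecules, wherever nothing else is named. The whole step comes with a reaction energy of -51.8 kcal/mol in free energy (harmonic, 1 atm) between the separate, relaxed molecules of the two sides at ωB97M-V/def2-TZVP//B3LYP-D3(BJ)/def2-SVP in the gas phase. How high is the climb to the saddle point? The climb comes out as a barrier of 19.4 kcal/mol in free energy (harmonic, 1 atm) above the separated molecules at ωB97M-V/def2-TZVP//B3LYP-D3(BJ)/def2-SVP in the gas phase. The blind forecast of 25.0 kcal/mol for the barrier in free energy (harmonic, 1 atm) above the separated molecules at ωB97M-V/def2-TZVP//B3LYP-D3(BJ)/def2-SVP in the gas phase came out 5.6 kcal/mol too high.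

How does the path run? The path runs in one stage. Now stand at the saddle point and look at the forming bonds, one at a time.

Compare two figures for the carbon-carbon bond: a C4-C7 distance of 1.52 Å at the product end of the path and a C4-C7 distance of 2.32 Å at the transition state. The forecast of 2.20 Å for C4-C7 came out 0.12 Å too short, which counts as a hit.

Now the nitrogen-carbon bond: an N2-C1 distance of 1.40 Å at the product end of the path and an N2-C1 distance of 2.21 Å at the transition state. The forecast of 2.45 Å for N2-C1 came out 0.24 Å too long. The forecast that C4-C7 would be shorter than N2-C1 at the transition state does not hold.

How far have those bonds come? The bond orders are of Wiberg's kind, in the IAO basis and the charges are IAO charges, at B3LYP-D3(BJ)/def2-SVP. The bond order of C4-C7 at the transition state, 0.27, and that of N2-C1, 0.27, are about the same. Measured against the whole path, C4-C7 has made 27% of its change in bond order at the transition state, and N2-C1 has made 24% of its change in bond order.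

What of the bonds that give up order? The saddle point has C4-N9 with a bond order of 1.45 and C7-C1 with a bond order of 2.55. On charge, partner A has given up 0.05 e of charge at the transition state, and partner B has taken up 0.05 e of charge at the transition state.

So what does the transition state look like? C4-C7 and N2-C1 are about equally far along at the transition state. On average the two forming bonds stand at 26% of their change in bond order at the transition state. The blind forecast that the transition state would be central does not hold: this is an early transition state.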